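The question is how high the barrier is for each of the two ways in which the azide `C[N:5]=[N+:8]=[N-:2]` can add to the alkyne `[CH:7]#[C:3]COC(=O)OC`.

Start with the groups on the reacting atoms. The azide has three nitrogens in a row, labelled N5, N8 and N2. N5 carries the methyl group. N8 stands in the middle with the formal positive charge. N2 stands at the open end with the formal negative charge and carries no group. The alkyne has its triple bond between C3 and C7. C7 is the terminal carbon and carries a hydrogen. C3 carries the methylene group, and the methylene links C3 through an oxygen to the carbonate group.

The two ends of the azide, N5 and N2, bond to the two alkyne carbons, and that leaves two pairings. The substituted carbon at terminal nitrogen path is drawn as `C[N:5]=[N+:8]=[N-:2].COC(=O)OC[C:3]#[CH:7]>>COC(=O)OC[c:3]1[n:2][n:8][n:5](C)[cH:7]1`. Here N5-C7 forms and N2-C3 forms, which gives `COC(=O)OC[c:3]1[cH:7][n:5](C)[n:8][n:2]1`. The methyl group on N5 stands beside the ring carbon C7 with its hydrogen, and the methylene on C3 stands beside N2. The two groups sit on ring atoms that are not neighbours. The substituted carbon at substituted nitrogen path is drawn as `C[N:5]=[N+:8]=[N-:2].COC(=O)OC[C:3]#[CH:7]>>COC(=O)OC[c:3]1[n:5](C)[n:8][n:2][cH:7]1`. Here N5-C3 forms and N2-C7 forms, which gives `COC(=O)OC[c:3]1[cH:7][n:2][n:8][n:5]1C`. The methyl group on N5 and the methylene on C3 now sit on neighbouring ring atoms. Each product holds a five-membered ring of three nitrogens and two carbons.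

The forecaster expected that the substituted carbon at terminal nitrogen path would have the lower barrier. It reasoned that the methyl group and the methylene would be forced close together on the other path as N5-C3 formed. It argued that the carbonate group would polarise the triple bond and would add slightly to the same preference. The forecaster judged that the avoided contact would weigh the most.

For the energies, unless something else is named, barriers are counted from the separated molecules and given in electronic energy, in the gas phase, at ωB97M-V/def2-TZVP//B3LYP-D3(BJ)/def2-SVP. The blind forecast that the substituted carbon at terminal nitrogen path would have the lower barrier does not hold: the barrier in electronic energy above the separated molecules at ωB97M-V/def2-TZVP//B3LYP-D3(BJ)/def2-SVP in the gas phase on the substituted carbon at substituted nitrogen path, 18.1 kcal/mol, and that on the substituted carbon at terminal nitrogen path, 17.4 kcal/mol, are about the same.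

On the size of the gap, the barrier in electronic energy above the separated molecules at ωB97M-V/def2-TZVP//B3LYP-D3(BJ)/def2-SVP in the gas phase of the substituted carbon at terminal nitrogen path and that of the substituted carbon at substituted nitrogen path lie 0.7 kcal/mol apart, which counts as about the same. The substituted carbon at terminal nitrogen path and the substituted carbon at substituted nitrogen path lie too close to name a winner.

Next come the transition states themselves. In each of them the reacting atoms form a ring of five atoms. Charges are IAO charges and bond orders are Wiberg bond orders in the IAO basis, at B3LYP-D3(BJ)/def2-SVP. The transition state is early in both paths. Turning to the two new bonds of each path, N5-C7 and N2-C3 are about equally far along at the transition state of the substituted carbon at terminal nitrogen path, and N2-C7 and N5-C3 are about equally far along at the transition state of the substituted carbon at substituted nitrogen path. The two paths are about the same in the mean share of their change in bond order that the two forming bonds have made and the synchronicity, all at the transition state.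

The charges on the reacting atoms allow a direct look at each saddle point, atom by atom. Beginning with the methyl-bearing nitrogen, the charge on N5 at the transition state of the substituted carbon at substituted nitrogen path, -0.21 e, is more negative than that at the transition state of the substituted carbon at terminal nitrogen path, -0.18 e. On the substituted carbon at terminal nitrogen path the calculation has N2 with a charge of -0.17 e at the transition state of the substituted carbon at terminal nitrogen path, C7 with a charge of -0.19 e and C3 with a charge of -0.06 e. On the substituted carbon at substituted nitrogen path the optimised structure has N2 with a charge of -0.15 e at the transition state of the substituted carbon at substituted nitrogen path, C3 with a charge of -0.02 e and C7 with a charge of -0.21 e.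

Beyond the saddle points, each path ends in its ring product drawn above, and the reaction energy in electronic energy between the separate, relaxed molecules of the two sides at ωB97M-V/def2-TZVP//B3LYP-D3(BJ)/def2-SVP in the gas phase on the substituted carbon at substituted nitrogen path, -78.3 kcal/mol, is higher than that on the substituted carbon at terminal nitrogen path, -79.5 kcal/mol. Finally, the same saddle points can be compared at the level of the geometries: the barrier in electronic energy above the separated molecules at B3LYP-D3(BJ)/def2-SVP in the gas phase on the substituted carbon at substituted nitrogen path, 12.5 kcal/mol, and that on the substituted carbon at terminal nitrogen path, 12.0 kcal/mol, are about the same.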